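I begin with the drawing: `[Br:4][CH2:3]CCC[N:7]1[C@@H](C/C(=N/O)[C@H](C(OCC)=O)[C@H]1C(C)(C)C)C(C)(C)C>>[N+:7]12([C@@H](C/C([C@H](C(OCC)=O)[C@H]1C(C)(C)C)=N/O)C(C)(C)C)CCC[CH2:3]2.[Br-:4]`. N7 is a ring nitrogen. Each of its two ring neighbours carries a tert-butyl group. Its third substituent is a chain of four carbons. C3 is the methylene carbon at the tip of that chain, and it bears Br4. The ester group and the oxime group sit on other ring carbons, neither of them bonded to N7.

This is a cyclisation in which an amine displaces bromide from its own chain. N7-C3 forms. C3-Br4 breaks. In the product, N7 carries four bonds to carbon and a formal positive charge, and bromide stands alone with the negative charge. The product has a new five-membered ring beside the old six-membered one.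

I have three questions now. How long are the two reacting bonds at the transition state? How far has each one changed there? How high is the barrier?

I take the reference distances on each side. For the bond that breaks, I note C3-Br4 measuring 1.95 Å at the start of the path. For the bond that forms, I note N7-C3 of length 1.53 Å at the path's product end. Now the saddle point. The calculation finds lengths of 1.98 Å for N7-C3 and 2.59 Å for C3-Br4 at the transition state.

Next I want a measure of each bond in that same structure. One note: Wiberg bond orders stem from GFN2-xTB. I read a bond order of 0.39 for N7-C3 at the saddle and a bond order of 0.48 for C3-Br4.

Now the height. The source of both geometries and energies is a neural network potential named OrbMol v2. Here, the measure is gas-phase electronic energy, from the minimum at the start of the path, save where noted. The climb comes out as a barrier of 35.9 kcal/mol. The path began from a single initial conformer.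

One question is left. Where does the step finish? I write down a 17.3 kcal/mol reaction energy, between the minima at either end, where the products stay together as an ion pair. The potential approximates ωB97M-V with def2-TZVPD. The uphill reaction energy belongs to the gas phase. A polar solvent stabilises the ammonium and bromide ions, and there such a ring closure runs downhill.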